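Here is the amide you asked about: `Cc1ccc(-c2c[cH:6][c:9]([C:3](=[O:4])[NH:7][c:2]3sc([N+](=O)[O-])c[n:8]3)[o:5]2)cc1`. Behind both energies and geometries stands a neural network potential, OrbMol v2. Start at the methyl group on the benzene ring and walk along the chain of rings. The ring carbon opposite the methyl group carries a furan ring. Go round that furan through C6 and you reach C9, which is also bonded to the ring oxygen O5. C9 holds the carbonyl carbon C3, and C3 holds O4 and N7. N7 carries H7 and C2, and C2 belongs to a thiazole ring, bonded there to sulfur and to N8. A nitro group sits on that ring's far side. What happens here is a rotation around the bond from carbon to nitrogen in an N-aryl amide. On one end of C3-N7 stand O4 and the furan ring; on the other stand H7 and the thiazole ring.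

The drawing leaves several questions open. Which group faces O4 at each end? Does the bond stretch on the way up? Does the nitrogen stay flat? Does the thiazole ring stay in line with N7, and the carbonyl with the furan? Where does H7 go relative to O5? And what does the turn cost?

Take the sides first. In the starting form C2 stands on the side of O4, and in the final form H7 does. The torsion O4-C3-N7-H7 is about 180° in the starting form, 79° at the top of the barrier and about 15° in the final form. In the starting form the torsion angle O4-C3-N7-C2 is about 0°, at the top of the barrier -72°, in the final form about -145°. At the top of the barrier C2 and H7 straddle the carbonyl plane and lean toward O4.

Now look at the bond and its nitrogen. At the top of the barrier C3-N7 stands at 1.45 Å; it is 1.38 Å in the starting form and 1.40 Å in the final form. In the starting form the angle sum at N7 is 360°, at the top of the barrier about 355°, in the final form 357°. The departure from flat about N7-C2 reads about 15° at the top of the barrier, against about 0° in the starting form and about 0° in the final form.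

Then move to the furan end of the amide. The tilt about C9-C3, counted from flat, goes from about 5° in the starting form to about 0° at the top of the barrier and to about 30° in the final form. The distance H7···O5 moves from 2.3 Å through 3.2 Å at the top of the barrier to 3.8 Å. The potential stands in for ωB97M-V with def2-TZVPD. In the starting form C3-C9 is 1.46 Å, at the top of the barrier 1.45 Å, in the final form 1.47 Å.

Last come the energies. The zero is the first minimum, with gas-phase electronic energy. The turn takes a climb of 17.6 kcal/mol to the saddle point. One starting conformer underlies the barrier. The end lies 9.0 kcal/mol above the start, leaving 8.6 kcal/mol for the reverse step. Just one of the two paths over the top was computed.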